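Bonds to make and break in `C[Si](C)(C)[C:9](C)=[C:2]=O.[CH2:8]=[O:4]>>C[Si](C)(C)[C@@:9]1(C)[C:2](=O)[O:4][CH2:8]1`: C9-C8 forms, C2-O4 forms, C9-C2 drops to a single bond, C8-O4 drops to a single bond. The step drawn here, read from left to right, is a [2+2] cycloaddition of a ketene with a carbonyl compound to a beta-lactone.

Now the two molecules, one at a time. The ketene is `C[Si](C)(C)[C:9](C)=[C:2]=O`. C9 carries a methyl group and a trimethylsilyl group, attached through silicon, and that silicon holds three methyl groups of its own. C9 has no hydrogen, and neither does C2. C2 has two neighbours, C9 and an oxygen that carries no label. That oxygen keeps its double bond to C2 on both sides of the arrow and takes no part in the changes.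

The partner is formaldehyde, `[CH2:8]=[O:4]`. C8 bears two hydrogens, and O4 is bonded to C8 alone. Neither atom has a substituent beyond these, and those two hydrogens are the only ones on any of the four labelled atoms.

The pairing is crosswise: each molecule brings one carbon that bonds to the other molecule's carbon, and one further atom that takes up its own new partner. C9 pairs with C8, and C2 pairs with O4. Two bonds form and no connection between atoms is lost. Nothing leaves, no hydrogen moves, and every atom of the two molecules ends up in a single product. The methyl and trimethylsilyl groups stay attached to C9 throughout.

The product is `C[C@@:9]1([Si](C)(C)C)[CH2:8][O:4][C:2]1=O`, with a new four-membered ring made of C9, C2, O4 and C8. C9 now bears four different groups, methyl, trimethylsilyl, C8 and C2, so it is a stereocentre, drawn in one configuration; neither starting molecule has one. C2 is a carbonyl carbon bonded to O4, and C8 is a methylene between O4 and C9.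

B3LYP-D3(BJ)/def2-SVP for energies, geometries and harmonic frequencies alike, ideal gases at 298.15 K and 1 atm each; in this class two molecules meet at the saddle point, and barriers count from the separated molecules. Added here are the changes in zero-point energy and thermal enthalpy and the entropy term, which is minus the temperature times the change in entropy. In electronic energy 24.8 kcal/mol, in free energy 39.3 kcal/mol: this reaction's correction comes to +14.5 kcal/mol. Two molecules become one unit at the saddle point, so free motion turns into vibration: the entropy term alone comes to +13.6 kcal/mol. 380 reactions of the class are counted: their median correction is +14.2 kcal/mol, and four of five run from +13.6 kcal/mol to +15.1 kcal/mol; here it lies inside that range. What to try on a further reaction of the class: add 14.2 kcal/mol, allow a margin of 0.9 kcal/mol; at least four cases in five stayed inside that. For this reaction the sum is 39.0 kcal/mol, the computed barrier 39.3 kcal/mol: a gap of 0.3 kcal/mol, inside the margin.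

How often such an estimate holds was counted on some computed cases of the class; for further cases it may hold less often.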